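`O/[N:3]=[CH:4]/[N:5]1C[CH2:6]1`

How far, and which way, is the barrier of this step corrected, and what margin goes with a further step of its class?

The ring of four reacting atoms at the saddle point is N3, C4, N5 and C6, in the step `O/[N:3]=[CH:4]/[N:5]1C[CH2:6]1>>O[N:3]1[CH:4]=[N:5]C[CH2:6]1`. A carbon-nitrogen bond forms, a carbon-nitrogen bond breaks, a carbon-nitrogen single bond becomes a double bond and a carbon-nitrogen double bond becomes a single bond: this pattern the step shares with the other members of its class, steps that start from one molecule, all from a public data set, all recomputed at one level. In the steps of one class the same bonds change and the same ones share an atom; the members have at most 9 non-hydrogen atoms.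

The reactant is an open chain ending in a three-membered ring. A hydroxyl group stands on N3, a double bond joins N3 to C4, and C4 bears one hydrogen and a single bond to N5. N5 is a member of the three-membered ring, with C6 and one methylene carbon that carries no label. C6 is a methylene carbon as well, bonded to N5 and to the unlabelled carbon. The three bonds of N5 go to C4 and to these two ring carbons, and N5 bears no hydrogen.

The C6-N5 bond breaks, which opens the three-membered ring. The C6-N3 bond forms. The C4-N5 bond rises to a double bond, and the N3-C4 bond drops to a single bond. New in the product `O[N:3]1[CH:4]=[N:5]C[CH2:6]1` is a five-membered ring of N3, C4, N5, the unlabelled carbon and C6. N3 now bears three single bonds, to the hydroxyl oxygen, C4 and C6, and N5 has only two neighbours, C4 and the unlabelled carbon.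

The two barriers told here count from the minimum at the reactant end of the path; in this class one molecule passes through the saddle point; all at B3LYP-D3(BJ)/def2-SVP, geometries and harmonic frequencies too, as an ideal gas at 298.15 K and 1 atm. To the electronic barrier are added the changes in zero-point energy and thermal enthalpy and the entropy term, which is minus the temperature times the change in entropy. In electronic energy the barrier is 45.6 kcal/mol, in free energy 43.9 kcal/mol: this step's correction comes to -1.7 kcal/mol. Over 76 counted steps of the class: a median correction of -1.8 kcal/mol, -3.2 kcal/mol to -0.7 kcal/mol for four in five; this step's correction lies inside that range. The rule to carry over: electronic barrier less 1.8 kcal/mol gives the barrier in free energy, within 1.4 kcal/mol for at least four in five counted steps. Checked on this step itself: 43.8 kcal/mol from the rule, 43.9 kcal/mol from the calculation, a distance of 0.1 kcal/mol, inside the margin.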